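`N#CC[C:8](CC#N)=[S:4].CC(C)[C:7](=[O:2])[O:3][OH:9]`

Start with what sits around the reacting atoms. S4 is the sulfur of a thiocarbonyl group, double-bonded to C8, and C8 carries two cyanomethyl groups. The other partner is a peracid: C7 carries an isopropyl group, a double bond to O2 and a single bond to O3, and the chain runs on through O9 to H9.

The step as drawn is `N#CC[C:8](CC#N)=[S:4].CC(C)[C:7](=[O:2])[O:3][OH:9]>>N#CC[C:8](CC#N)=[S:4]=[O:9].CC(C)[C:7]([OH:2])=[O:3]`.

As drawn, from left to right, this step is an oxidation of a thiocarbonyl compound at sulfur to a sulfine (a thiocarbonyl oxide) by a peracid.

Reading the two sides, S4-O9 forms, O9-O3 breaks, O9-H9 breaks and H9-O2 forms. On the acid side, C7-O2 drops to a single bond and O3-C7 rises to a double bond.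

The forecaster reasoned that the cyano groups would pull electron density from S4 through the methylene carbons. It thought S4 would remain a good nucleophile toward O9. It judged the peracid to be a standard one, with O9 moderately electrophilic. It assumed that the gas phase would raise the barrier, with no solvent to ease a polar transition state. It concluded that a sulfur oxidation should run easier than an alkene epoxidation. The forecaster reasoned that a weak oxygen-oxygen bond would be traded for a strong sulfur-oxygen bond. It expected the new acid to add to the gain, and it judged that the step would run downhill.

One convention first: unless something else is named, barriers are counted from the separated molecules and given in electronic energy, in the gas phase, at ωB97M-V/def2-TZVP//B3LYP-D3(BJ)/def2-SVP.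

On that footing the calculation has a barrier of 21.5 kcal/mol above the separated molecules, in electronic energy at ωB97M-V/def2-TZVP//B3LYP-D3(BJ)/def2-SVP in the gas phase.

The blind forecast of 12.0 kcal/mol for the barrier in electronic energy above the separated molecules at ωB97M-V/def2-TZVP//B3LYP-D3(BJ)/def2-SVP in the gas phase was 9.5 kcal/mol too low.

That is the bare electronic figure, and a working chemist will want to see what the other terms do to it. Adding the vibrations' ground-state energy, the same saddle point stands at a barrier of 20.6 kcal/mol above the separated molecules, in electronic energy with zero-point energy at ωB97M-V/def2-TZVP//B3LYP-D3(BJ)/def2-SVP in the gas phase. The enthalpy version is a barrier of 20.8 kcal/mol above the separated molecules, in enthalpy at ωB97M-V/def2-TZVP//B3LYP-D3(BJ)/def2-SVP in the gas phase. The free energy comes next, as a barrier of 31.1 kcal/mol above the separated molecules, in free energy (harmonic, 1 atm) at ωB97M-V/def2-TZVP//B3LYP-D3(BJ)/def2-SVP in the gas phase.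

The treatment of low modes after Grimme gives each vibration an entropy between that of a harmonic oscillator and that of a free rotor, closer to the rotor the softer the vibration, while zero-point energy and enthalpy stay harmonic.

With that treatment the calculation has a barrier of 33.1 kcal/mol above the separated molecules, in free energy (low modes after Grimme, 1 atm) at ωB97M-V/def2-TZVP//B3LYP-D3(BJ)/def2-SVP in the gas phase. Changing the standard state gives a barrier of 29.2 kcal/mol above the separated molecules, in free energy (harmonic, 1 M) at ωB97M-V/def2-TZVP//B3LYP-D3(BJ)/def2-SVP in the gas phase. The same change with the Grimme treatment gives a barrier of 31.2 kcal/mol above the separated molecules, in free energy (low modes after Grimme, 1 M) at ωB97M-V/def2-TZVP//B3LYP-D3(BJ)/def2-SVP in the gas phase.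

Now keep the structures and change the method: level after level on the same structures (the saddle point and the minima on both sides, from B3LYP-D3(BJ)/def2-SVP), the barrier in electronic energy above the separated molecules in the gas phase reads 9.4 kcal/mol at B3LYP-D3(BJ)/def2-SVP, 23.3 kcal/mol at M06-2X/6-311+G(d,p), 13.4 kcal/mol at PBE0-D3(BJ)/def2-TZVP, 20.9 kcal/mol at ωB97X-D/def2-SVP and 21.5 kcal/mol at ωB97M-V/def2-TZVP. Step by step, going from B3LYP-D3(BJ)/def2-SVP to M06-2X/6-311+G(d,p)//B3LYP-D3(BJ)/def2-SVP, in electronic energy in the gas phase, raises the barrier, counted from the separated molecules, by 13.9 kcal/mol. Next, going from B3LYP-D3(BJ)/def2-SVP to PBE0-D3(BJ)/def2-TZVP//B3LYP-D3(BJ)/def2-SVP, in electronic energy in the gas phase, raises the barrier, counted from the separated molecules, by 4.0 kcal/mol. Finally, going from B3LYP-D3(BJ)/def2-SVP to ωB97X-D/def2-SVP//B3LYP-D3(BJ)/def2-SVP, in electronic energy in the gas phase, raises the barrier, counted from the separated molecules, by 11.5 kcal/mol.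

The path ends with a reaction energy of -50.2 kcal/mol between the minima at the two ends of the path, in electronic energy at ωB97M-V/def2-TZVP//B3LYP-D3(BJ)/def2-SVP in the gas phase. The geometry's own level shows a reaction energy of -40.5 kcal/mol between the minima at the two ends of the path, in electronic energy at B3LYP-D3(BJ)/def2-SVP in the gas phase. The separated molecules show a reaction energy of -49.4 kcal/mol between the separate, relaxed molecules of the two sides, in electronic energy at ωB97M-V/def2-TZVP//B3LYP-D3(BJ)/def2-SVP in the gas phase.

The blind forecast of -50.0 kcal/mol for the reaction energy in electronic energy between the separate, relaxed molecules of the two sides at ωB97M-V/def2-TZVP//B3LYP-D3(BJ)/def2-SVP in the gas phase was 0.6 kcal/mol too low, which counts as a hit.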